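What could the forecaster see, and what not? It saw the drawn structures, the list of bonds that change, and the question. It saw no energy, no length and no bond order. The reaction is `Cl/[CH:1]=[CH:4]\[CH:8]=[CH2:2].COC(=O)[C:7](CO)=[CH2:6]>>COC(=O)[C@@:7]1(CO)[C@@H:1](Cl)[CH:4]=[CH:8][CH2:2][CH2:6]1`, and partner A is `[CH2:2]=[CH:8]/[CH:4]=[CH:1]\Cl`, which bears C1, C2, C4 and C8, and partner B is `[CH2:6]=[C:7](CO)C(=O)OC`, which bears C6 and C7. Read from the drawing alone, two bonds form: C2-C6 forms and C1-C7 forms, so a ring of six carbon atoms closes in the product. C1 bears the chlorine. C7 bears the ester group and the hydroxymethyl group, and in the product it has four carbon neighbours. C2 and C6 are plain methylene ends.

From these features the forecaster reasoned toward two unequal lengths. It reasoned that the ester group would polarize the alkene of partner B, so that the unsubstituted C6 should be the carbon keenest to bond. It thought that the chlorine on C1 would leave C2 as the more open end of the four-carbon chain. The forecaster concluded that C2-C6 should be the shorter contact at the transition state, and that C1-C7 should be the longer one. On the barrier, the forecaster argued that the cis chlorine would make the reactive shape of partner A costlier. It expected the quaternary carbon forming next to that chlorine, and the exo arrangement, to add to the height. With one bond advanced and the other only beginning, the forecaster judged that the transition state would be central.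

What has to be known to test this? To begin with, the geometry at the saddle point, where the reacting atoms form a ring of six atoms in the exo arrangement. How close have the two methylene ends come? The optimised structure has C2-C6 at 2.06 Å at the transition state. On that contact: the forecast of 2.12 Å for C2-C6 came out 0.06 Å too long, which counts as a hit. And the distance between the two substituted carbons? There the same structure shows C1-C7 at 2.56 Å. The forecast of 2.60 Å for C1-C7 came out 0.04 Å too long, which counts as a hit. For scale, the finished ring has C2-C6 at 1.53 Å at the product end of the path and C1-C7 at 1.54 Å.

How high is the climb to this geometry? An energy means nothing until its convention is fixed: what follows is electronic energy at ωB97M-V/def2-TZVP on geometries from B3LYP-D3(BJ)/def2-SVP in the gas phase wherever nothing else is named, with each barrier counted from the separated molecules. A look at the cost of reaching the saddle-point shapes comes before the barrier itself, and here the 22.9 kcal/mol of electronic energy to distort partner A, the 13.9 kcal/mol of electronic energy to distort partner B and the electronic interaction energy of -22.0 kcal/mol between them add up to the barrier of 14.8 kcal/mol in electronic energy above the separated molecules at B3LYP-D3(BJ)/def2-SVP in the gas phase. At the level that the question named, the calculation finds a 24.8 kcal/mol barrier in electronic energy above the separated molecules at ωB97M-V/def2-TZVP//B3LYP-D3(BJ)/def2-SVP in the gas phase. As for the height, the blind forecast of 23.0 kcal/mol for the barrier in electronic energy above the separated molecules at ωB97M-V/def2-TZVP//B3LYP-D3(BJ)/def2-SVP in the gas phase came out 1.8 kcal/mol too low, which counts as a hit. Beyond the saddle point lies the product, with a reaction energy in electronic energy between the separate, relaxed molecules of the two sides at ωB97M-V/def2-TZVP//B3LYP-D3(BJ)/def2-SVP in the gas phase that comes to -45.7 kcal/mol.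

Lengths alone do not say how far the bonding has come, and a measure is needed for that. A word on terms: by bond order is meant the Wiberg bond order in the IAO basis, by charge the IAO charge, at B3LYP-D3(BJ)/def2-SVP. By this measure C2-C6 has made 47% of its change in bond order at the transition state, and C1-C7 has made 24% of its change in bond order. For the pair as a whole, the two forming bonds have made 36% of their change in bond order on average. The bonds inside the two partners are also on the move: the saddle point carries a bond order of 1.42 for C2-C8, a bond order of 1.51 for C4-C1 and a bond order of 1.41 for C6-C7. The middle bond of partner A carries a bond order of 1.39 for C8-C4. Where along the way from reactants to product does the saddle point then stand? Regarding its position, the blind forecast that the transition state would be central does not hold: this is an early transition state.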